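`C[C:9](=[O:1])/[CH:4]=[CH:6]\[O:2][CH:8]=O>>C/[C:9]([O:1][CH:8]=O)=[CH:4]/[CH:6]=[O:2]`

`C[C:9](=[O:1])/[CH:4]=[CH:6]\[O:2][C:8](=O)c1ccccc1F>>C/[C:9]([O:1][C:8](=O)c1ccccc1F)=[CH:4]/[CH:6]=[O:2]`

Read from left to right, both reactions drawn here are of one class: each is a 1,5-shift of an acyl group between the two oxygens of an enol ester of a 1,3-dicarbonyl compound.

One thing differs between the two drawings: the group on C8. In the hydrogen member C8 bears a hydrogen; in the 2-fluorophenyl member it bears a benzene ring, bonded through one ring carbon, with fluorine on the ring carbon next to that one. The rest of the drawing is the same in both. Each reactant has a methyl group on C9, a double bond from C9 to O1, a single bond from C9 to C4, a double bond from C4 to C6 and a single bond from C6 to O2. O2 carries the acyl group, made up of C8, its carbonyl oxygen and the varied group. One end of the chain is a ketone; the other is the enol oxygen that holds the acyl group.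

In both members O1-C8 forms and O2-C8 breaks. Along the chain, C9-C4 rises to a double bond, C6-O2 rises to a double bond, O1-C9 drops to a single bond and C4-C6 drops to a single bond. The varied group sits directly on C8, the atom that takes the new bond and loses the old one, and it stays bonded there throughout. Each product is an enol ester with the acyl group on O1, C9 doubly bonded to C4, and an aldehyde at C6.

One set of geometries, from the gas phase, serves both media; a barrier means, for both members, the height above the reactant at its lowest located minimum; the barriers are given in electronic energy, all of them at B3LYP-D3(BJ)/def2-SVP; gaps of 1.0 kcal/mol or less are left uncalled.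

In the gas phase the barrier is 14.5 kcal/mol for the hydrogen member and 16.6 kcal/mol for the 2-fluorophenyl member: the two lie 2.1 kcal/mol apart, and the hydrogen member has the lower barrier.

In a conductor-like polarizable continuum model of acetonitrile the calculation gives 14.8 kcal/mol for the hydrogen member and 16.4 kcal/mol for the 2-fluorophenyl member; the gap is 1.6 kcal/mol, and the lower barrier is the hydrogen member's.

Set against the gas phase, the conductor-like model of acetonitrile moves the hydrogen member's barrier by +0.3 kcal/mol and the 2-fluorophenyl member's by -0.2 kcal/mol; the 2-fluorophenyl member's barrier less the hydrogen member's makes a gap of +2.1 kcal/mol before the change and of +1.6 kcal/mol after, a move of 0.5 kcal/mol.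

With 311 pairs of 235 reactions of this class counted, a gap moves by 0.3 kcal/mol in the median where a barrier moves by 0.5 kcal/mol (sizes alone), and by 0.8 kcal/mol or less in eight pairs of ten; of the 175 pairs whose gap is called in the gas phase, the order in the conductor-like model of acetonitrile is the same in 149, the reverse in none and too close to call in 26; this pair is one of those counted.

Where a further pair of the class comes in, carry the gap over from the gas phase to the conductor-like model of acetonitrile unchanged and allow 0.8 kcal/mol, which covers eight cases of ten; against a gap's 0.3 kcal/mol, a barrier's own median move is 0.5 kcal/mol: more, but not twice as much; how true the continuum model is lies outside these numbers.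

This pair's gap moves by 0.5 kcal/mol, within the allowance of 0.8 kcal/mol; the hydrogen member has the lower barrier in the gas phase and in the conductor-like model of acetonitrile alike: the order holds.

How often such an estimate holds was counted on some computed cases of the class; for further cases it may hold less often.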